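`C[SiH:6](C)[C@H:3]1[CH:4]=[CH:9][CH:1]=[C:7]1c1cc(F)cc(F)c1`

On C3 of the ring sits a dimethylsilyl group: the silicon, Si6, carries two methyl groups and one hydrogen, and its link to the ring runs through C3. C3 also holds one hydrogen of its own and is the only saturated carbon of the ring. Its two ring neighbours differ. C7 carries a difluorophenyl group, with both fluorines meta to the carbon that ties this aryl ring to C7, and C4 carries a single hydrogen. Beyond these two lie C1 and C9, each with one hydrogen. The whole reactant is `C[SiH:6](C)[C@H:3]1[CH:4]=[CH:9][CH:1]=[C:7]1c1cc(F)cc(F)c1`. Its ring is a cyclopentadiene, five carbon atoms with two double bonds.

In this step the silicon group moves from C3 to C4, the neighbour that carries no aryl group: Si6-C4 forms and Si6-C3 breaks. The double bonds of the ring shift in the same step. C3-C7 rises to a double bond and C9-C1 rises to a double bond, and C4-C9 drops to a single bond and C1-C7 drops to a single bond.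

The product is `C[SiH:6](C)[C@@H:4]1[CH:3]=[C:7](c2cc(F)cc(F)c2)[CH:1]=[CH:9]1`, an isomer of the reactant: nothing enters and nothing leaves. C4 is now the saturated ring carbon, holding the dimethylsilyl group and its one hydrogen. C3 keeps its hydrogen and now stands between the carbon that bears silicon and the carbon that bears the aryl group. The difluorophenyl group stays on C7, so the aryl group and the silicon group, neighbours in the reactant, now have C3 between them. C1 and C9 keep their hydrogens.

A card of this reaction's class is counted over 43 reactions that we have computed ourselves, each with a path that joins its two ends; each is, as drawn, a [1,5]-sigmatropic shift of a silyl group around a cyclopentadiene ring; all of them are computed here along the path that moves the silyl group from the saturated ring carbon to the neighbouring ring carbon on the side away from the ring's other group, and start from a 5-(dimethylsilyl)cyclopentadiene with a group at position 1, a 5-silylcyclopentadiene with a group at position 1 or a 5-(trimethylsilyl)cyclopentadiene with a group at position 1; the card was counted without this reaction, of which the same holds. Energies are electronic energies at ωB97M-V/def2-TZVP//B3LYP-D3(BJ)/def2-SVP in the gas phase; a barrier counts from the minimum at the reactant end of the path. Eight of ten barriers of the card lie between 12.3 kcal/mol and 14.3 kcal/mol; the median, 12.8 kcal/mol, is the estimate for this reaction. As an estimate for a member left out, the median of the others has a mean absolute error of 0.7 kcal/mol; for 91% of the members it lies within two kcal/mol. This reaction's calculated barrier is 13.0 kcal/mol. This barrier lies inside the span in which eight of ten of the card's barriers lie. The estimate missed by 0.2 kcal/mol, too low; that is smaller than the card's mean error of 0.7 kcal/mol. At the saddle point, Si6-C4 measures 2.14 Å to 2.20 Å in eight of ten of the card's reactions; the estimate, their median, is 2.15 Å, the calculated length 2.18 Å, 0.03 Å apart; Si6-C3 measures 2.14 Å to 2.19 Å in eight of ten of the card's reactions; the estimate, their median, is 2.16 Å, the calculated length 2.19 Å, 0.03 Å apart. The saddle point is central, judged by how far the bond changes have come.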